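Notes to self on one swapped group. Start with the drawings: `[CH2:9]=[N+:7]([CH2-:8])C` against `[CH2-:8]/[N+:7](C)=[CH:9]/[C:5](C)=O`, each meeting propyne, `[CH:2]#[C:4]C`. In both, N7 bears a methyl group and two carbons, C8 and C9, and C8 is a bare methylene end. C9 is where the members part: the hydrogen member has a second methylene end there, and the acetyl member has one hydrogen swapped for an acetyl group, bonded through C5. The alkyne carbons are C2, the terminal one, and C4, which carries the methyl group. Two bonds form, C9-C2 and C8-C4, and the product is a five-membered ring holding N7. Labelled, the two reactions are `C[N+:7](=[CH2:9])[CH2-:8].C[C:4]#[CH:2]>>C[N:7]1[CH2:9][CH:2]=[C:4](C)[CH2:8]1` and `C/[N+:7]([CH2-:8])=[CH:9]\[C:5](C)=O.C[C:4]#[CH:2]>>C[N:7]1[CH2:8][C:4](C)=[CH:2][C@@H:9]1[C:5](C)=O`. The swapped group sits directly on an atom that gains a bond.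

The forecaster pictured the filled orbital of the ylide pushing electrons into the alkyne, with the barrier set mostly by how high that orbital would lie. The acetyl group should pull electron density out of the ylide and lower that filled orbital, which would weaken its donation. The forecaster reasoned that bending at C9 would partly lose the conjugation with the carbonyl, and that some stabilisation of the reactant would have to be paid back on the way up. The forecaster thought propyne too poor a donor for any reverse interaction to make up for this. The forecaster expected the hydrogen member to have the lower barrier and guessed a size for the gap.

Barriers are counted from the separated molecules; unless something else is named they are given in electronic energy, in the gas phase, at ωB97M-V/def2-TZVP//B3LYP-D3(BJ)/def2-SVP. The blind forecast that the hydrogen member would have the lower barrier holds: the barrier in electronic energy above the separated molecules at ωB97M-V/def2-TZVP//B3LYP-D3(BJ)/def2-SVP in the gas phase for the hydrogen member, 1.6 kcal/mol, is lower than that for the acetyl member, 7.0 kcal/mol. As for the size of the gap, the blind forecast of 3.0 kcal/mol for the gap by which the hydrogen member would lie below the other, both barriers taken in electronic energy above the separated molecules at ωB97M-V/def2-TZVP//B3LYP-D3(BJ)/def2-SVP in the gas phase, came out 2.4 kcal/mol too small. Set side by side, the barrier in electronic energy above the separated molecules at ωB97M-V/def2-TZVP//B3LYP-D3(BJ)/def2-SVP in the gas phase of the acetyl member lies 5.4 kcal/mol above that of the hydrogen member.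

Now the transition states. Bond orders are Wiberg bond orders in the IAO basis and charges are IAO charges, at B3LYP-D3(BJ)/def2-SVP. The transition state is early in both members. The group stands on C9. The bonds to ask about next are C9-C2 and C8-C4. At the transition state of the hydrogen member, C9-C2 and C8-C4 are about equally far along. Across the two members, the mean share of their change in bond order that the two forming bonds have made at the transition state of the acetyl member, 25%, is larger than that at the transition state of the hydrogen member, 19%. How evenly do the two bonds move? The synchronicity at the transition state of the hydrogen member, 0.98, is larger than that at the transition state of the acetyl member, 0.89.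

Then the charges, starting with the atom that carries the group: the charge on C9 at the transition state of the acetyl member, -0.17 e, is more positive than that at the transition state of the hydrogen member, -0.31 e. On the alkyne side, the two members are about the same in the charge on C2 and the charge on C4, all at the transition state. At the methylene end, the charge on C8 at the transition state of the acetyl member, -0.22 e, is more positive than that at the transition state of the hydrogen member, -0.32 e.

As for where the step ends, the reaction energy in electronic energy between the separate, relaxed molecules of the two sides at ωB97M-V/def2-TZVP//B3LYP-D3(BJ)/def2-SVP in the gas phase for the hydrogen member, -86.0 kcal/mol, is lower than that for the acetyl member, -74.3 kcal/mol. One more look at the two barriers: the barrier in electronic energy above the separated molecules at B3LYP-D3(BJ)/def2-SVP in the gas phase for the acetyl member, 4.2 kcal/mol, is higher than that for the hydrogen member, -0.8 kcal/mol.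

Which charge goes along with the barrier in this pair?

In this pair the lower barrier in electronic energy above the separated molecules at ωB97M-V/def2-TZVP//B3LYP-D3(BJ)/def2-SVP in the gas phase goes with the more negative charge on C8 at the transition state.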